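I start with the drawing and nothing else: `O=[C:7]=[C:8](Cl)Cl.CC(C)O[C:9]#[C:3]C(F)(F)F>>CC(C)O[C:9]1=[C:3](C(F)(F)F)[C:8](Cl)(Cl)[C:7]1=O`. Partner A is `O=[C:7]=[C:8](Cl)Cl`, which bears C7 and C8, and partner B is `CC(C)O[C:9]#[C:3]C(F)(F)F`, which bears C3 and C9. I look at what hangs on each reacting carbon. C8 carries two chlorine atoms. C7 carries the oxygen through a double bond, and it is double-bonded to C8 as well. On the other molecule, C9 carries the isopropoxy group through its oxygen, and C3 carries the trifluoromethyl group. C9 and C3 share a triple bond. Each of the four reacting carbons has its own set of neighbours, and I keep them apart by label.

The step drawn here, read from left to right, is a [2+2] cycloaddition of a ketene with an alkyne to a cyclobutenone.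

Now I write down the bond changes. Two bonds form: C8-C3 and C7-C9. C8-C7 drops to a single bond. C9-C3 is drawn triple on the left and double on the right. The product is a four-membered ring, with the isopropoxy and trifluoromethyl groups on its double bond, the two chlorines on one ring carbon and the carbonyl oxygen on the next.

That leaves me three questions. Do the two new bonds grow in step, or does one run ahead, and which? Which partner gives electrons to the other? How high is the climb, and where does the step end?

I go to the transition state for the lengths. The optimised structure has C8-C3 at 2.86 Å and C7-C9 at 1.83 Å at the transition state. In the product I find C8-C3 measuring 1.51 Å at the product end of the path and C7-C9 measuring 1.51 Å.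

Next I want bond orders. The charges are IAO charges and the bond orders are of Wiberg's kind, in the IAO basis, at B3LYP-D3(BJ)/def2-SVP. The new bonds carry a C7-C9 bond order of 0.43 at the transition state and a C8-C3 bond order of 0.11. As a share of the whole change, C8-C3 has made 11% of its change in bond order, and C7-C9 has made 45% of its change in bond order. At the transition state, C7-C9 is further along than C8-C3. The two bonds drawn with changing multiplicity stand at a C8-C7 bond order of 1.42 at the transition state and a C9-C3 bond order of 2.13.

Where does this point lie on the path? The two forming bonds have made 28% of their change in bond order on average, and the transition state is early.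

On to the electrons. I compare the two frontier gaps. The gap from the HOMO of partner A to the LUMO of partner B at B3LYP-D3(BJ)/def2-SVP, 6.8 eV, is larger than the gap from the HOMO of partner B to the LUMO of partner A at B3LYP-D3(BJ)/def2-SVP, 4.7 eV. In the calculation, partner B has given up 0.18 e of charge at the transition state, and partner A has taken up 0.18 e of charge at the transition state. For C7 itself, I read 0.42 e on C7 at the reactant end of the path and then 0.31 e on C7 at the transition state.

Now the energy, and I fix the terms. The setting, unless another is named: electronic energy, ωB97M-V/def2-TZVP//B3LYP-D3(BJ)/def2-SVP, the gas phase, with a barrier measured from the complex of the two partners. The calculation gives a 27.4 kcal/mol barrier at ωB97M-V/def2-TZVP//B3LYP-D3(BJ)/def2-SVP in the gas phase, in electronic energy, above the complex of the two partners. For the whole step, I have a reaction energy of -54.9 kcal/mol at ωB97M-V/def2-TZVP//B3LYP-D3(BJ)/def2-SVP in the gas phase, in electronic energy, between the minima at the two ends of the path.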